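The bonds to make in `COC(=O)[c:10]1[n:3][cH:2][cH:8][n:6][n:1]1.C[Se][CH:11]=[CH2:4]>>COC(=O)[C@:10]12[N:3]=[CH:2][C@H:8]([N:6]=[N:1]1)[C@H:11]([Se]C)[CH2:4]2` are C10-C4 and C8-C11. As drawn, from left to right, this step is a Diels-Alder reaction of an azine with an alkene. The azine is a triazine, a six-membered ring of three carbons and three nitrogens, and it carries a methyl ester group. The alkene is methyl vinyl selenide. Around the ring, C10 stands between N1 and N3, N1 is bonded to N6, and C8 stands between N6 and C2. The ester group sits on C10, and C8 bears one hydrogen. On the alkene, C11 bears the methyl selenide group and one hydrogen, and C4 is the methylene end with two hydrogens. C10-C4 therefore joins the ester-bearing ring carbon to the methylene end, and C8-C11 joins the ring carbon with the hydrogen to the selenium-bearing carbon. C4-C11 drops to a single bond. C10-N1, C10-N3, N6-C8 and C2-C8 each drop to a single bond. N1-N6 rises to a double bond, and N3-C2 rises to a double bond. The product is one bicyclic adduct with C10 and C8 as its bridgeheads, linked through N1 and N6, through N3 and C2, and through C4 and C11. Electronic energies in the gas phase are used throughout; a reaction energy is the difference between the separate, relaxed molecules of the two sides; the two levels differ in how the energy is computed, not in the structures: the geometries are those of B3LYP-D3(BJ)/def2-SVP. This step's reaction energy is -17.4 kcal/mol at B3LYP-D3(BJ)/def2-SVP and -21.6 kcal/mol at ωB97M-V/def2-TZVP, a shift of -4.2 kcal/mol. Over 586 counted steps of this class, the median shift is -3.8 kcal/mol and eight of ten fall between -5.1 kcal/mol and -2.7 kcal/mol; among those counted, this step lies inside that span. On a further step of the class, take 3.8 kcal/mol off the value at B3LYP-D3(BJ)/def2-SVP, and the result estimates that step's reaction energy at ωB97M-V/def2-TZVP, allowing 1.3 kcal/mol, that span's farthest reach from its median; such a margin covers the move from one level to the other and says nothing of the error left at the second. Worked on this step, -17.4 kcal/mol less 3.8 kcal/mol makes -21.2 kcal/mol, against -21.6 kcal/mol at ωB97M-V/def2-TZVP; the difference, 0.4 kcal/mol, is inside the margin.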